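What sits on and next to the reacting atoms, straight off the drawing: `[CH:7]#[N+:6][CH2-:2].C[C:5](C)=[CH:3]C#N>>C[C:5]1(C)[CH:7]=[N:6][CH2:2][C@@H:3]1C#N`. The step drawn here, read from left to right, is a 1,3-dipolar cycloaddition of a nitrile ylide to an alkene.

Start with the ylide, a chain of three heavy atoms and nothing else. C7 at one end bears a single hydrogen and is drawn with a triple bond to N6. N6 in the middle has no hydrogen and carries the formal plus charge. C2 at the other end is a methylene carbon with two hydrogens, and it carries the formal minus charge. The two end carbons of the ylide bear hydrogen and no other substituent, and the formal charges cancel.

Now the alkene. Its double bond runs between C5 and C3, and the two ends look different. C5 bears two methyl groups and no hydrogen. C3 bears one hydrogen and the cyano group, attached through the cyano carbon. The methyl groups and the cyano group take no part in the bond changes and stay on the same atoms on the right-hand side.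

The pairing as drawn: the hydrogen-bearing end of the ylide meets the dimethyl end of the alkene, and the methylene end meets the cyano end. Two bonds form, C7-C5 and C2-C3. C5-C3 drops to a single bond.

The product has a five-membered ring of C5, C7, N6, C2 and C3, with one double bond in the ring, between C7 and N6, and no formal charges. C5 is now a quaternary carbon with its two methyl groups, C7 has its one hydrogen, C2 is a methylene carbon, and C3, with its hydrogen and cyano group, is a stereocentre.

Counted from the separated molecules; in this class two molecules meet at the saddle point; all at B3LYP-D3(BJ)/def2-SVP, geometries and harmonic frequencies too, as ideal gases at 298.15 K and 1 atm each. Added here are the changes in zero-point energy and thermal enthalpy and the entropy term, which is minus the temperature times the change in entropy. The barrier goes from 3.1 kcal/mol in electronic energy to 16.7 kcal/mol in free energy: by +13.6 kcal/mol. Two molecules become one unit at the saddle point, so free motion turns into vibration: the entropy term alone comes to +12.8 kcal/mol. Four in five of 104 counted reactions of the class show a correction from +12.6 kcal/mol to +13.8 kcal/mol, median +13.2 kcal/mol; here it lies inside that range. Among these reactions a correction of +13.2 kcal/mol brought the electronic barrier to the one in free energy, within a margin of 0.6 kcal/mol, in at least four cases in five. For this reaction the sum is 16.3 kcal/mol, the computed barrier 16.7 kcal/mol: a gap of 0.4 kcal/mol, inside the margin.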